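What does the barrier of this step amount to, and how does its number depend on what is counted? In `CC(=O)O/[CH:5]=[CH:7]/[CH:1]=[CH2:3].c1coc(C[CH:9]=[O:4])c1>>CC(=O)O[C@@H:5]1[CH:7]=[CH:1][CH2:3][C@@H:9](Cc2ccco2)[O:4]1`, the ester group sits on C5 through its oxygen, C7 and C1 stand next in the chain, and C3 is a methylene end. On the other partner, C9 is the aldehyde carbon, double-bonded to O4, and a methylene links it to a furan ring. The step drawn here, read from left to right, is a hetero-Diels-Alder reaction of a diene with a heterodienophile. Two bonds form, C3-C9 and C5-O4, and the drawn product holds a ring of six atoms: C5, C7, C1, C3, C9 and O4. C1-C7 rises to a double bond, while C3-C1, C7-C5 and C9-O4 drop to single bonds. The transition state is exo.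

The forecaster reasoned that an uncatalyzed aldehyde would add sluggishly, with a strong carbonyl pi bond and a large orbital gap. The forecaster assumed that the ester oxygen would not make up for this. The forecaster guessed a value for the barrier from that reasoning. For the reaction energy, the forecaster reasoned that trading two pi bonds for two sigma bonds would be favorable. It expected less gain than in an all-carbon cycloaddition, since the lost carbonyl pi bond would be strong. It thought the lost diene conjugation would temper the gain further. It guessed an exothermic value.

Now the number itself: unless the sentence names something else, read every energy as electronic energy at ωB97M-V/def2-TZVP on geometries from B3LYP-D3(BJ)/def2-SVP in the gas phase and every barrier as measured from the separated molecules. The calculation places the saddle point at a barrier of 18.7 kcal/mol at ωB97M-V/def2-TZVP//B3LYP-D3(BJ)/def2-SVP in the gas phase, in electronic energy, above the separated molecules. The blind forecast of 27.0 kcal/mol for the barrier in electronic energy above the separated molecules at ωB97M-V/def2-TZVP//B3LYP-D3(BJ)/def2-SVP in the gas phase proved 8.3 kcal/mol too high.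

This is the bare electronic energy. Zero-point energy is the vibrational energy that a molecule keeps even at absolute zero. Including it brings a barrier of 21.0 kcal/mol at ωB97M-V/def2-TZVP//B3LYP-D3(BJ)/def2-SVP in the gas phase, in electronic energy with zero-point energy, above the separated molecules. Enthalpy comes next, with a barrier of 19.9 kcal/mol at ωB97M-V/def2-TZVP//B3LYP-D3(BJ)/def2-SVP in the gas phase, in enthalpy, above the separated molecules. The step to free energy yields a barrier of 35.2 kcal/mol at ωB97M-V/def2-TZVP//B3LYP-D3(BJ)/def2-SVP in the gas phase, in free energy (harmonic, 1 atm), above the separated molecules. A change of standard state gives a barrier of 33.3 kcal/mol at ωB97M-V/def2-TZVP//B3LYP-D3(BJ)/def2-SVP in the gas phase, in free energy (harmonic, 1 M), above the separated molecules. The treatment of the low modes gives a barrier of 35.9 kcal/mol at ωB97M-V/def2-TZVP//B3LYP-D3(BJ)/def2-SVP in the gas phase, in free energy (low modes after Grimme, 1 atm), above the separated molecules. With both changes in place, the step has a barrier of 34.0 kcal/mol at ωB97M-V/def2-TZVP//B3LYP-D3(BJ)/def2-SVP in the gas phase, in free energy (low modes after Grimme, 1 M), above the separated molecules.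

The functional and basis set come next. Keeping the structures of the saddle point and of the minima on both sides as B3LYP-D3(BJ)/def2-SVP gave them, the barrier in electronic energy above the separated molecules in the gas phase is 13.4 kcal/mol at B3LYP-D3(BJ)/def2-SVP, 17.7 kcal/mol at B3LYP-D3(BJ)/def2-TZVP, 19.4 kcal/mol at M06-2X/def2-TZVP, 14.8 kcal/mol at PBE0-D3(BJ)/def2-TZVP and 18.7 kcal/mol at ωB97M-V/def2-TZVP. Set against the geometry's own level, in electronic energy in the gas phase, the change from B3LYP-D3(BJ)/def2-SVP to B3LYP-D3(BJ)/def2-TZVP//B3LYP-D3(BJ)/def2-SVP raises the barrier, counted from the separated molecules, by 4.3 kcal/mol. Next, in electronic energy in the gas phase, the change from B3LYP-D3(BJ)/def2-SVP to M06-2X/def2-TZVP//B3LYP-D3(BJ)/def2-SVP raises the barrier, counted from the separated molecules, by 6.0 kcal/mol. Then, in electronic energy in the gas phase, the change from B3LYP-D3(BJ)/def2-SVP to PBE0-D3(BJ)/def2-TZVP//B3LYP-D3(BJ)/def2-SVP raises the barrier, counted from the separated molecules, by 1.4 kcal/mol.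

The continuum models come last. Going from the gas phase to a conductor-like polarizable continuum model of acetonitrile at B3LYP-D3(BJ)/def2-SVP, in electronic energy, raises the barrier, counted from the separated molecules, by 2.4 kcal/mol, and going from the gas phase to the SMD (solvation model based on density) continuum model of acetonitrile at B3LYP-D3(BJ)/def2-SVP, in electronic energy, raises the barrier, counted from the separated molecules, by 2.2 kcal/mol. Going from the gas phase to a conductor-like polarizable continuum model of toluene at B3LYP-D3(BJ)/def2-SVP, in electronic energy, raises the barrier, counted from the separated molecules, by 1.3 kcal/mol, and going from the gas phase to the SMD (solvation model based on density) continuum model of toluene at B3LYP-D3(BJ)/def2-SVP, in electronic energy, raises the barrier, counted from the separated molecules, by 1.4 kcal/mol.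

The step leads to the product. The geometry's own level gives a reaction energy of -23.7 kcal/mol at B3LYP-D3(BJ)/def2-SVP in the gas phase, in electronic energy, between the minima at the two ends of the path. The path ends at a reaction energy of -28.5 kcal/mol at ωB97M-V/def2-TZVP//B3LYP-D3(BJ)/def2-SVP in the gas phase, in electronic energy, between the minima at the two ends of the path. The two sides show a reaction energy of -35.7 kcal/mol at ωB97M-V/def2-TZVP//B3LYP-D3(BJ)/def2-SVP in the gas phase, in electronic energy, between the separate, relaxed molecules of the two sides. The blind forecast of -17.0 kcal/mol for the reaction energy in electronic energy between the separate, relaxed molecules of the two sides at ωB97M-V/def2-TZVP//B3LYP-D3(BJ)/def2-SVP in the gas phase proved 18.7 kcal/mol too high.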